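`FC(F)[C:9]1=[CH:2][C:5](=[O:8])[C:3](=[O:10])[O:7]1>>FC(F)[C:9]([CH:2]=[C:5]=[O:8])=[O:7].[C-:3]#[O+:10]`

`Fc1c(F)c(F)c([C:9]2=[CH:2][C:5](=[O:8])[C:3](=[O:10])[O:7]2)c(F)c1F>>Fc1c(F)c(F)c([C:9]([CH:2]=[C:5]=[O:8])=[O:7])c(F)c1F.[C-:3]#[O+:10]`

The two reactions shown share their class: either one, taken from left to right as drawn, is a loss of carbon monoxide from a furan-2,3-dione to an alpha-oxoketene.

The single change between the two structures is the group on C9: a difluoromethyl group in the difluoromethyl member, a pentafluorophenyl group in the pentafluorophenyl member. On the left-hand side of each reaction stands one molecule, built on a five-membered ring. The ring atoms are O7, C3, C5, C2 and C9, with the carbonyl oxygens O10 on C3 and O8 on C5. On the right-hand side stand two molecules: an open-chain alpha-oxoketene, which holds C9, O7, C2, C5 and O8, and carbon monoxide, which holds C3 and O10. One account of the bonds serves both members. O7-C3 and C3-C5 are gone, and the ring is gone with them. The right-hand side has no bond between atoms that are unbonded on the left-hand side; its new bonds are added orders between atoms already joined. O7-C9 rises to a double bond, and C5-C2 rises to a double bond. C2-C9 drops to a single bond. C3-O10 rises to the triple bond of carbon monoxide, drawn with a negative formal charge on C3 and a positive one on O10. The varied group stands on C9 on both sides, and C9 is itself an atom whose bonds change, through O7-C9 and C2-C9. On the left-hand side C9 is a ring atom; on the right-hand side it is the carbonyl carbon of the open chain.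

A difference of 1.0 kcal/mol or less is too close to call; above that, the lower reaction energy is the more negative or less positive one; either member's reaction energy is a difference between the separate, relaxed molecules of the two sides: right-hand side less left-hand side; what is compared throughout is the electronic reaction energy in the gas phase; reactants and products keep the structures optimised at B3LYP-D3(BJ)/def2-SVP, at whichever level their energy is computed.

The difluoromethyl member has a reaction energy of 10.0 kcal/mol at M06-2X/def2-TZVP, the pentafluorophenyl member one of 12.5 kcal/mol; the difluoromethyl member's reaction energy is the lower of the two, by 2.5 kcal/mol.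

At ωB97M-V/def2-TZVP the difluoromethyl member shows a reaction energy of 9.9 kcal/mol, the pentafluorophenyl member one of 11.8 kcal/mol: a difference of 1.9 kcal/mol, and the difluoromethyl member lies lower.

The difference, the pentafluorophenyl member's reaction energy less the difluoromethyl member's, is what a formal exchange would cost or give: the pentafluorophenyl member's reaction forwards together with the difluoromethyl member's backwards.

On going from M06-2X/def2-TZVP to ωB97M-V/def2-TZVP the reaction energy of the difluoromethyl member shifts by -0.1 kcal/mol, the one of the pentafluorophenyl member by -0.7 kcal/mol; the difference between the two changes by 0.6 kcal/mol, from +2.5 kcal/mol to +1.9 kcal/mol.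

From 238 reactions of this class 345 pairs were formed and counted: a reaction energy shifts by 0.6 kcal/mol in the median, a difference by 0.2 kcal/mol (sizes only); eight in ten differences change by 0.7 kcal/mol at most; of 197 pairs with a lower member at M06-2X/def2-TZVP, that member is still the lower at ωB97M-V/def2-TZVP in 184, the other one in none, and the call is too close in 13; this pair is part of that count.

Looking ahead to the next pair of this class, the difference at ωB97M-V/def2-TZVP can be put equal to the one at M06-2X/def2-TZVP, a rule that is off by 0.7 kcal/mol or less eight times out of ten; of the 197 ranked pairs the ranking survives in 184; one reaction energy alone shifts by 0.6 kcal/mol in the median, at least double the 0.2 kcal/mol of a difference; whether either level is right in itself, these counts do not say.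

For this pair the rule is off by 0.6 kcal/mol, a miss within the 0.7 kcal/mol that covers eight pairs in ten; at M06-2X/def2-TZVP as at ωB97M-V/def2-TZVP, the lower reaction energy belongs to the difluoromethyl member.

How often such an estimate holds was counted on some computed cases of the class; for further cases it may hold less often.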